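Groups at the reacting atoms, read straight off the drawing of `[BH3-:4][NH3+:8].C/[N:1]=[CH:2]/C1CCC1>>[BH2:4][NH2:8].C[NH:1][CH2:2]C1CCC1`: N1 carries a methyl group, C2 carries a cyclobutyl group and one hydrogen, and N1 and C2 share a double bond. As drawn, from left to right, this step is a transfer of two hydrogens from an amine borane to an imine. In the amine borane, B4 holds three hydrogens, H4 among them, and bears a formal minus charge. N8 holds three hydrogens, H8 among them, and bears a formal plus charge. The product side has two molecules. One is `[BH2:4][NH2:8]`: B4 bonded to N8, two hydrogens on each, no formal charge on either. The other is the amine `C[NH:1][CH2:2]C1CCC1`, where N1 holds the methyl group, the former H8 and C2, and C2 holds the cyclobutyl group, the former H4 and its original hydrogen. H8-N1 and H4-C2 are new bonds. H8-N8 and B4-H4 are gone. C2-N1 drops to a single bond. Each reaction energy is taken between the separate, relaxed molecules of the two sides; all energies are electronic energies in the gas phase; both levels are run on one set of geometries, from B3LYP-D3(BJ)/def2-SVP. This step's reaction energy reads -26.4 kcal/mol at B3LYP-D3(BJ)/def2-SVP and -26.1 kcal/mol at B3LYP-D3(BJ)/def2-TZVP; the shift is +0.3 kcal/mol. Within the class, over 127 counted steps, the shift has a median of +1.1 kcal/mol, eight of ten from +0.5 kcal/mol to +1.8 kcal/mol; this step is among those counted and lies under that span. On a further step of the class, its reaction energy at B3LYP-D3(BJ)/def2-SVP plus 1.1 kcal/mol stands for the one at B3LYP-D3(BJ)/def2-TZVP, usually to within 0.7 kcal/mol (how far that span reaches from its median); the margin tells how well the one level can stand in for the other in this class, not how accurate either is. Applied to this step, the rule turns -26.4 kcal/mol into -25.3 kcal/mol (plus 1.1 kcal/mol), against -26.1 kcal/mol at B3LYP-D3(BJ)/def2-TZVP, a gap of 0.8 kcal/mol, outside the margin.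

How often such an estimate holds was counted on some computed cases of the class; for further cases it may hold less often.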